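Take a look at the step on the board today: `CCC(C)=[C:6]=[O:7].CO[C:3](C)=[C:1]=O>>CC/C(C)=[C:6]1\[O:7][C:1](=O)[C@@:3]1(C)OC`. What sits on the reacting atoms? On the left you have two ketenes. In the first, C6 is the middle carbon, doubly bonded to O7 on one side and, on the other, to a carbon bearing an ethyl group and a methyl group. In the second, C1 is the middle carbon, doubly bonded to its own oxygen and to C3. C3 is the end carbon of that ketene, and it carries a methyl group and a methoxy group.

Now read the right-hand side atom by atom. What is joined to what? C3 is now joined to C6, and O7 is now joined to C1. You can therefore name the two new bonds: C3-C6 forms and C1-O7 forms. And what becomes of the double bonds at those atoms? C3-C1 drops to a single bond. C6-O7 drops to a single bond as well.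

Walk round the product and you pass C6, O7, C1, C3 and come back to C6. The product as drawn holds a four-membered ring of three carbons and one oxygen.

What stays as it was? C1 keeps its own oxygen, as a carbonyl group on the ring. C6 keeps its double bond to the carbon with the ethyl and methyl groups, and that double bond now stands outside the ring. C3 keeps its methyl and methoxy groups and ends with four single bonds. O7 is now the ring oxygen, bonded to C6 and C1.

So how high is the barrier on the way to this product? No structure was relaxed in a solvent: each number there rests on single points at the gas-phase geometries and is set against the gas phase; energies are electronic, at B3LYP-D3(BJ)/def2-SVP, the barrier counted from the complex of the two partners; 0.5 kcal/mol or less counts as about the same. The calculation gives this step a barrier of 20.1 kcal/mol in the gas phase. In acetonitrile the conductor-like model lowers the barrier by 0.9 kcal/mol and SMD lowers it by 1.6 kcal/mol. In toluene the conductor-like model lowers the barrier by 0.5 kcal/mol and SMD lowers it by 1.0 kcal/mol: the first counts as about the same as in the gas phase. Acetonitrile and toluene leave the barrier about where the other does, 0.4 kcal/mol apart, both in the conductor-like model. The charges are IAO charges. The labelled atoms as drawn are C1, C3, C6 and O7: at them C3-C6 forms, C1-O7 forms, C3-C1 drops to a single bond and C6-O7 drops to a single bond. The labelled atoms bear 0.15 e more charge, whatever its sign, at the transition state than at the reactant end of the path. In every 100 steps computed alike whose labelled atoms bear over 0.10 e more charge, signs aside, at the transition state, acetonitrile in the conductor-like model lowers the barrier in 73, raises it in 7 and leaves it about the same in 20: this step belongs to the 73 with the lower barrier; in SMD acetonitrile lowers this step's barrier.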